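`C[N:4]([C:6](c1cccc(C#N)c1)=[O:3])[SiH:2](C)C`

The question is how the barrier of the silyl shift from nitrogen to oxygen differs between a 3-cyanophenyl group and a hydrogen on C6, and what differs at the transition state.

Start with the 3-cyanophenyl member, `C[N:4]([C:6](c1cccc(C#N)c1)=[O:3])[SiH:2](C)C>>C/[N:4]=[C:6](\c1cccc(C#N)c1)[O:3][SiH:2](C)C`. On the left, the silicon atom Si2 carries two methyl groups and a hydrogen and is bonded to N4. N4 also bears a methyl group and is joined to C6, which carries the carbonyl oxygen O3 and the ring with its cyano group in the meta position. The hydrogen member, `C[N:4]([CH:6]=[O:3])[SiH:2](C)C>>C/[N:4]=[CH:6]/[O:3][SiH:2](C)C`, has the same atoms around the reacting centre, with a hydrogen on C6. As drawn, Si2-O3 forms, Si2-N4 breaks, C6-O3 drops to a single bond and N4-C6 rises to a double bond. The group that varies sits on C6, which is bonded to both N4 and O3, the two atoms between which Si2 moves.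

The forecaster reasoned that a hydrogen on C6 would leave O3 ready to reach toward Si2. It reasoned that the ring with its cyano group would pull density from the carbonyl and make O3 a poorer donor toward silicon. The forecaster thought that the ring would also compete with the lone pair on N4 for conjugation with the carbonyl, and that the push driving silicon off nitrogen would weaken. The forecaster expected the hydrogen member to have the lower barrier, and it guessed a value for the gap between the two.

Barriers are counted from the reactant at its lowest located minimum; unless something else is named they are given in electronic energy, in the gas phase, at ωB97M-V/def2-TZVP//B3LYP-D3(BJ)/def2-SVP. On the order of the two members, the blind forecast that the hydrogen member would have the lower barrier does not hold: the barrier in electronic energy above the reactant at its lowest located minimum at ωB97M-V/def2-TZVP//B3LYP-D3(BJ)/def2-SVP in the gas phase for the 3-cyanophenyl member, 13.4 kcal/mol, is lower than that for the hydrogen member, 17.6 kcal/mol. The blind forecast of 2.0 kcal/mol for the gap by which the hydrogen member would lie below the other, both barriers taken in electronic energy above the reactant at its lowest located minimum at ωB97M-V/def2-TZVP//B3LYP-D3(BJ)/def2-SVP in the gas phase, came out 6.2 kcal/mol too large. Taking the members side by side, the barrier in electronic energy above the reactant at its lowest located minimum at ωB97M-V/def2-TZVP//B3LYP-D3(BJ)/def2-SVP in the gas phase of the 3-cyanophenyl member lies 4.2 kcal/mol below that of the hydrogen member.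

Now the transition states. For these, the charges are IAO charges and the bond orders are of Wiberg's kind, in the IAO basis, at B3LYP-D3(BJ)/def2-SVP. The questions here are how far Si2-O3 has come, then how far Si2-N4 has come, and what charge sits on the atoms that these bonds join. For each of these, the two members are about the same in the share of its change in bond order that Si2-O3 has made, the share of its change in bond order that Si2-N4 has made, the charge on Si2, the charge on N4 and the charge on O3, all at the transition state. As for where each saddle point stands on the path, the transition state is central in both members.

The step ends at `C/N=C(/O[SiH](C)C)c1cccc(C#N)c1` and at `C/N=C/O[SiH](C)C`, and for these two ends the reaction energy in electronic energy between the separate, relaxed molecules of the two sides at ωB97M-V/def2-TZVP//B3LYP-D3(BJ)/def2-SVP in the gas phase for the hydrogen member, 2.5 kcal/mol, and that for the 3-cyanophenyl member, 1.9 kcal/mol, are about the same. Last comes one more pair of barriers: the barrier in electronic energy above the reactant at its lowest located minimum at B3LYP-D3(BJ)/def2-SVP in the gas phase for the hydrogen member, 20.0 kcal/mol, is higher than that for the 3-cyanophenyl member, 15.0 kcal/mol.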